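Two groups stand on one carbon-carbon double bond of this molecule, a cyano group and a chlorophenyl ring, and the reaction as drawn is `N#C[C:5]1=[C:3](c2cccc(Cl)c2)[C@H:7]2O[C@@H:9]1[CH:4]=[CH:6]2>>N#C[c:5]1[c:3](-c2cccc(Cl)c2)[cH:7]o[cH:9]1.[CH:6]#[CH:4]`. The step drawn here, read from left to right, is a retro-Diels-Alder loss of an alkyne from a 7-oxanorbornadiene to a furan.

Read the starting material atom by atom. C5 carries the cyano group. C3 carries the aryl ring, a phenyl ring with its chlorine meta to the point of attachment. C3 and C5 are joined by a double bond in the drawing, and each is bonded to one bridgehead carbon: C3 to C7, C5 to C9. The bridgeheads C7 and C9 each carry one hydrogen, and a single oxygen links them. The second double bond of the bicycle, C4-C6, has one hydrogen on each carbon and bears no other group. C4 is bonded to C9, and C6 is bonded to C7. The cyano group therefore stands next to C9 and the aryl ring next to C7, so the two bridgeheads differ in the group beside them, and the two carbons of C4-C6 differ in which bridgehead they are attached to.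

Now the changes in bonding. C7-C6 breaks and C9-C4 breaks. These are the two bonds that go, and no new bond between separate atoms is drawn: one molecule goes in and two come out. C4 and C6 depart as the alkyne, each still with its hydrogen, and the bond between them ends up triple. The atoms left behind, C3, C5, C7, C9 and the oxygen, make up a five-membered ring. Within that ring, C7-C3 rises to a double bond, C5-C9 rises to a double bond, and C3-C5 drops to a single bond. The oxygen keeps both of its bonds, to C7 and to C9, and becomes the ring oxygen of the furan. In the product the cyano group is still on C5 and the aryl ring still on C3, while C7 and C9 are the two ring carbons that carry hydrogen, one on each side of the oxygen.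

Energies are electronic, at B3LYP-D3(BJ)/def2-SVP in the gas phase, counted from the minimum at the reactant end of the path; how far a bond has come means the share made of its change in Wiberg bond order between the path's two ends. The step has a barrier of 39.6 kcal/mol and a reaction energy of +14.0 kcal/mol. The saddle point in numbers: C7-C6 2.19 Å (bond order 0.37) and C9-C4 2.15 Å (bond order 0.39). There the two breaking bonds have come 61% of their way on the mean; in its class, 181 steps computed alike, the median is 60% and eight of ten lie between 59% and 63%: this step lies inside that span. Cut in two at their median reaction energy, +11.1 kcal/mol, these steps stand so: the less uphill half has its saddle points at a median of 60%, the other half at 61%: within a point of each other: in this class the two halves do not part; this step is of the more uphill half. Three classes, computed alike and ordered by their median reaction energies, each with that median and, behind it, the median of how far the bonds have come at its saddle points: an epoxidation of an alkene by a peracid (the Prilezhaev reaction), 176 steps: -53.6 kcal/mol, 27%; a [4+2] cycloaddition of an alpha-oxoketene with a carbonyl compound to a 1,3-dioxin-4-one, 91 steps: -23.1 kcal/mol, 24%; this step's class, 181 steps: +11.1 kcal/mol, 60%. On a next step of this step's class allow for 3 points to either side of the class's median: eight of ten or more of its steps lie within that.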